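How far off was a forecast for this step, made from the structures alone?

Let us begin with what the forecaster could see. It had the structures of both molecules, the bonds that change, the level and the medium. Every energy, length, bond order and charge of the calculation stayed hidden from it.

The step in front of it was this: `CC(=O)[CH:5]=[N+:1]=[N-:9].C[C:3](C1OCCO1)=[CH2:8]>>CC(=O)[C@@H:5]1[N:1]=[N:9][CH2:8][C@@:3]1(C)C1OCCO1`. The step drawn here, read from left to right, is a 1,3-dipolar cycloaddition of a diazo compound to an alkene. Partner A is `CC(=O)[CH:5]=[N+:1]=[N-:9]`, which bears N1, C5 and N9, and partner B is `[CH2:8]=[C:3](C)C1OCCO1`, which bears C3 and C8.

Read the drawing atom by atom. C5 carries the acetyl group and one hydrogen, and it is bonded to N1, the middle nitrogen of the diazo unit, while N9 is the terminal nitrogen. C3 carries a methyl group and a five-membered ring with two oxygens, and C8 is the methylene end of the double bond. Two bonds form, C5-C3 and N9-C8, and they close a new ring of five atoms: C5, N1, N9, C8 and C3. C3-C8 drops to a single bond, and C5-N1 drops to a single bond as well.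

The forecaster reasoned that the acetyl group would draw electron density out of the dipole and leave it sluggish. It judged that the alkene would be an unactivated partner. The forecaster inferred a figure for the barrier from that stabilised dipole and that unactivated alkene. The forecaster argued that C5-C3 would join two substituted carbons and should be the more loosely formed bond. It expected N9-C8 to be the shorter bond at the transition state and C5-C3 to be the longer one. The forecaster thought that both forming bonds would stay well above their final lengths and that the ring would still be open. The forecaster concluded that the transition state would be central.

Now to the calculation, starting with the frontier orbitals of the two partners: the gap from the HOMO of partner A to the LUMO of partner B at B3LYP-D3(BJ)/def2-SVP, 7.2 eV, is larger than the gap from the HOMO of partner B to the LUMO of partner A at B3LYP-D3(BJ)/def2-SVP, 4.7 eV. Here the level is ωB97M-V/def2-TZVP//B3LYP-D3(BJ)/def2-SVP in the gas phase, energies are told in electronic energy and a barrier is measured from the separated molecules, save where something else is named. For the profile, the path has a single stage, and the saddle point on it has a single imaginary frequency of 443i cm-1.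

How high is that saddle point? Level after level on the same structures (the saddle point and the minima on both sides, from B3LYP-D3(BJ)/def2-SVP), the barrier in electronic energy above the separated molecules in the gas phase reads 13.9 kcal/mol at B3LYP-D3(BJ)/def2-SVP, 22.1 kcal/mol at B3LYP/6-31G(d), 18.0 kcal/mol at B3LYP-D3(BJ)/def2-TZVP, 16.2 kcal/mol at M06-2X/6-31G(d) and 18.6 kcal/mol at ωB97M-V/def2-TZVP. The blind forecast of 21.0 kcal/mol for the barrier in electronic energy above the separated molecules at ωB97M-V/def2-TZVP//B3LYP-D3(BJ)/def2-SVP in the gas phase turned out 2.4 kcal/mol too high. Over the whole step the calculation has a reaction energy of -34.0 kcal/mol in electronic energy between the separate, relaxed molecules of the two sides at ωB97M-V/def2-TZVP//B3LYP-D3(BJ)/def2-SVP in the gas phase.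

Then the geometry, bond by bond. The optimised structure has C5-C3 measuring 2.28 Å at the transition state, and the forecast of 2.40 Å for C5-C3 turned out 0.12 Å too long, which counts as a hit. On the nitrogen side the calculation shows N9-C8 measuring 2.12 Å. The forecast of 2.25 Å for N9-C8 turned out 0.13 Å too long, which counts as a hit. For reference, the product ring has C5-C3 measuring 1.55 Å at the product end of the path and N9-C8 measuring 1.48 Å.

One convention belongs here: bond orders are Wiberg bond orders in the IAO basis and charges are IAO charges, at B3LYP-D3(BJ)/def2-SVP. The bonds of the two partners stand at C5-N1 with a bond order of 1.22 at the transition state, C3-C8 with a bond order of 1.50 and N1-N9 with a bond order of 2.25. How far have the new bonds come? C5-C3 has made 34% of its change in bond order, and N9-C8 has made 39% of its change in bond order. The two forming bonds have made 37% of their change in bond order on average, alongside a synchronicity of 0.94 at the transition state. The blind forecast that the transition state would be central does not hold: the transition state is early.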